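`C[S:4]C(F)(F)F.N#Cc1ccc([C:3](=[O:1])[O:6][OH:2])cc1`

S4 in `C[S:4]C(F)(F)F` bears two carbon groups, a methyl group and a trifluoromethyl group, and three fluorines stand on the carbon of the latter. The other molecule, `N#Cc1ccc([C:3](=[O:1])[O:6][OH:2])cc1`, carries a cyano group and a peracid group para to each other on a benzene ring. C3 bears the ring, a double bond to O1 and a single bond to O6. O6 is bonded to O2, and O2 bears H2.

The step as drawn is `C[S:4]C(F)(F)F.N#Cc1ccc([C:3](=[O:1])[O:6][OH:2])cc1>>C[S@:4](C(F)(F)F)=[O:2].N#Cc1ccc([C:3]([OH:1])=[O:6])cc1`. The step drawn here, read from left to right, is an oxidation of a sulfide or thiophene at sulfur by a peracid.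

Which oxygen of the peracid ends up on sulfur? The labels name O2, the terminal oxygen of the peroxide link, which bears H2. S4-O2 forms, and O2-O6 breaks. O6 stays on C3.

Where does H2 go? It stays within the peracid as drawn, passing from O2 to the carbonyl oxygen O1 on the same carbon that holds O6. O2-H2 breaks and H2-O1 forms. With these, two bonds form and two break.

What changes at C3, which neither gains nor loses a neighbour? C3-O1 drops to a single bond, and O6-C3 rises to a double bond. The two oxygens on C3 trade roles. The ring, the cyano group and both carbon groups on S4 stand outside the list of changing bonds.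

What is new in the products? In `C[S@@:4](=[O:2])C(F)(F)F`, S4 holds O2 by a double bond as drawn, and its configuration at sulfur is specified. The other product, `N#Cc1ccc([C:3](=[O:6])[OH:1])cc1`, is a carboxylic acid with the former H2 on O1.

Counted from the separated molecules: electronic energies, gas phase, geometries from B3LYP-D3(BJ)/def2-SVP throughout. Between B3LYP-D3(BJ)/def2-SVP and B3LYP-D3(BJ)/def2-TZVP this step's barrier moves by -0.2 kcal/mol: from 10.2 kcal/mol to 10.0 kcal/mol. Its class, 68 steps computed alike, has a median of +0.6 kcal/mol for that change, with eight of ten from -0.5 kcal/mol to +2.1 kcal/mol: this step lies inside that span. For a next step of this class computed alike: add the class's median to the barrier at B3LYP-D3(BJ)/def2-SVP and allow for 1.5 kcal/mol: in eight of ten or more of these steps the sum lay that near the barrier at B3LYP-D3(BJ)/def2-TZVP. For this step too the sum came within the allowance: 10.8 kcal/mol, 0.8 kcal/mol from its barrier at B3LYP-D3(BJ)/def2-TZVP; with nothing added the two barriers lie 0.2 kcal/mol apart; this step is itself among the 68 steps counted.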